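Let's put both molecules on the board: `C[N:6]([C:3](=[O:4])C(F)F)[SiH:1](C)C` and `C[N:6]([C:3](=[O:4])c1ccc([N+](=O)[O-])cc1)[SiH:1](C)C`. N6 carries a methyl group and Si1, and Si1 carries a hydrogen and two methyl groups. C3 is bonded to N6, to O4 and to the one group that differs: difluoromethyl in one member, 4-nitrophenyl in the other. In the step we are drawing, Si1-O4 forms and Si1-N6 breaks; N6-C3 rises to a double bond and C3-O4 drops to a single bond. The varied group stands on C3, next to N6 and O4, the two atoms between which Si1 moves.

What would we expect from that one change? The forecaster reasoned that a difluoromethyl group on C3 would drain O4 of the charge it needs to reach for Si1. It expected that group to tolerate the partial positive character on C3 poorly, with nothing to give back by conjugation. The forecaster thought the 4-nitrophenyl ring would act over a longer path and that its pi system could spread the charge at C3. The forecaster concluded that the 4-nitrophenyl member would have the lower barrier. The forecaster judged that the gap should be limited by a silicon bridge that would be largely geometric and by an inductive pull that would be considerable but not overwhelming.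

Unless something else is named, an energy here is an electronic energy at ωB97M-V/def2-TZVP on geometries from B3LYP-D3(BJ)/def2-SVP in the gas phase, and a barrier is counted from the reactant at its lowest located minimum. The blind forecast that the 4-nitrophenyl member would have the lower barrier holds: the barrier in electronic energy above the reactant at its lowest located minimum at ωB97M-V/def2-TZVP//B3LYP-D3(BJ)/def2-SVP in the gas phase for the difluoromethyl member, 16.4 kcal/mol, is higher than that for the 4-nitrophenyl member, 13.6 kcal/mol. From one member to the other, the barrier in electronic energy above the reactant at its lowest located minimum at ωB97M-V/def2-TZVP//B3LYP-D3(BJ)/def2-SVP in the gas phase of the 4-nitrophenyl member lies 2.8 kcal/mol below that of the difluoromethyl member. On the size of that gap, the blind forecast of 2.0 kcal/mol for the gap by which the 4-nitrophenyl member would lie below the other, both barriers taken in electronic energy above the reactant at its lowest located minimum at ωB97M-V/def2-TZVP//B3LYP-D3(BJ)/def2-SVP in the gas phase, came out 0.8 kcal/mol too small, which counts as a hit.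

Now we stand at the two transition states. Charges are IAO charges and bond orders are Wiberg bond orders in the IAO basis, at B3LYP-D3(BJ)/def2-SVP. We look at Si1-O4, the bond that forms, at Si1-N6, the bond that breaks, and at the charges on the atoms around them. The two members are about the same in the Si1-O4 distance, the Si1-N6 distance, the charge on Si1, the charge on N6 and the charge on O4, all at the transition state. Where on the path does each saddle point stand? The transition state is central in both members.

At the end of the step stand `C/N=C(/O[SiH](C)C)C(F)F` and `C/N=C(/O[SiH](C)C)c1ccc([N+](=O)[O-])cc1`, and the reaction energy in electronic energy between the separate, relaxed molecules of the two sides at ωB97M-V/def2-TZVP//B3LYP-D3(BJ)/def2-SVP in the gas phase for the difluoromethyl member, 2.7 kcal/mol, and that for the 4-nitrophenyl member, 1.8 kcal/mol, are about the same.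

We close on the barriers once again: the barrier in electronic energy above the reactant at its lowest located minimum at B3LYP-D3(BJ)/def2-SVP in the gas phase for the 4-nitrophenyl member, 15.1 kcal/mol, is lower than that for the difluoromethyl member, 18.4 kcal/mol.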